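In the ylide `C[S@+:4]([CH2-:3])[CH2:9][CH2:6]c1cccc(F)c1`, S4 carries the formal positive charge and bears three carbons: a methyl group, the methylene C3 with the formal negative charge, and the methylene C9 of a two-carbon chain. That chain ends at the benzylic carbon C6, which holds two hydrogens, one of them H6, and a phenyl ring with a fluorine meta to C6. The step as drawn is `C[S@+:4]([CH2-:3])[CH2:9][CH2:6]c1cccc(F)c1>>C[S:4][CH3:3].Fc1cccc([CH:6]=[CH2:9])c1`. The step drawn here, read from left to right, is an alpha',beta elimination of a free sulfonium ylide over five centres, the ylide carbon taking the beta hydrogen, giving an alkene and a sulfide. The reacting atoms thus lie along one chain, from C3 through S4, C9 and C6 to H6. Two bonds break, H6-C6 and C9-S4, and one forms, H6-C3. C6-C9 rises to a double bond. On the product side stand two uncharged molecules. In the sulfide `C[S:4][CH3:3]`, C3 has become a methyl group with the former H6 as its third hydrogen, and S4 bears two methyl groups. In the alkene `[CH2:9]=[CH:6]c1cccc(F)c1`, the new double bond joins the terminal methylene C9 to C6, which bears the fluorophenyl ring and one hydrogen. In the steps of this class one molecule passes through the saddle point; either barrier is a height above the reactant at its lowest located minimum; energies, harmonic frequencies and geometries are from B3LYP-D3(BJ)/def2-SVP, gas phase. At absolute zero the vibrations still hold energy, the zero-point energy; its change up to the saddle point corrects the electronic barrier. This step has an electronic barrier of 9.3 kcal/mol; with zero-point energy it stands at 7.0 kcal/mol: a correction of -2.3 kcal/mol. Among 62 steps of this class the correction runs from -2.4 kcal/mol to -1.9 kcal/mol in four cases of five, with -2.2 kcal/mol as its median; the step told here lies inside that range. A margin of 0.3 kcal/mol around the electronic barrier less 2.2 kcal/mol took in at least four in five of these steps: keep it for a further step. For this step the median correction gives 7.1 kcal/mol, the computed barrier 7.0 kcal/mol: a gap of 0.1 kcal/mol, inside the margin. On the same geometries the more reliable ωB97M-V/def2-TZVP gives this step an electronic barrier of 16.9 kcal/mol.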